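In `CC(C)O[C:9](=[CH2:6])[CH2:7][O:2][S@@:8](C)=O>>CC(C)O[C:9]([CH2:6][S@:8](C)(=O)=[O:2])=[CH2:7]`, the left-hand molecule carries an isopropoxy group on C9, and C9 has two carbon partners: the methylene end C6, joined by a double bond, and the methylene C7, joined by a single bond. C7 holds O2, and O2 links it to S8, a sulfur that also holds a methyl group and a terminal oxygen. As drawn, from left to right, this step is a [2,3] rearrangement of an allyl sulfinate to an allyl sulfone.

The new bond C6-S8 forms between the methylene end and the sulfur, and C7-O2 breaks. On the product side C6 is a methylene between C9 and S8, and C7 is a terminal methylene. C9-C7 rises to a double bond, and C6-C9 drops to a single bond. O2-S8 rises to a double bond, and S8 in the allyl sulfone holds two oxygens, each drawn with a double bond. The sulfur is bonded to three atoms in the allyl sulfinate and to four in the allyl sulfone.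

As its zero a barrier has the reactant at its lowest located minimum; nothing was optimised in a solvent model: the gas-phase geometries are kept, and the energy in such a model is computed on them as they are; one level serves throughout, B3LYP-D3(BJ)/def2-SVP, and the energies are electronic. This step has a barrier of 39.5 kcal/mol in the gas phase and one of 35.5 kcal/mol in a conductor-like polarizable continuum model of acetonitrile; the shift with the change of medium is -4.0 kcal/mol. Across the 96 steps counted in this class, the shift of the barrier has -3.2 kcal/mol as its median and -4.4 kcal/mol to -2.5 kcal/mol as the span of eight in ten; this step, itself counted, lies within that span. When a further step of the class is taken up, take 3.2 kcal/mol off its barrier in the gas phase to estimate the one in the conductor-like model of acetonitrile; that estimate has a margin of 1.2 kcal/mol, the farthest that the span runs from its median; such a margin leaves the continuum model's own error aside. On the present step 39.5 kcal/mol less 3.2 kcal/mol comes out at 36.3 kcal/mol, while the conductor-like model of acetonitrile gives 35.5 kcal/mol, so that 0.8 kcal/mol lies between the two, inside the margin; the barrier in the gas phase, left as it is, lies 4.0 kcal/mol from the value computed in the conductor-like model of acetonitrile.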